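`CC(C)(C)C1([S@@H+:6][SiH2-:9])CC1>>CC(C)(C)C1([S:6][SiH3:9])CC1`

`COc1ccc(C2([S@H+:6][SiH2-:9])CC2)cc1>>COc1ccc(C2([S:6][SiH3:9])CC2)cc1`

Read from left to right, both reactions drawn here are of one class: each is a shift of a hydrogen from sulfur to silicon in the Lewis adduct of a silylene with a single thiol molecule, the second half of the insertion into the S-H bond, computed in the gas phase.

One group is all that separates the two structures: a tert-butyl group in the tert-butyl member, a 4-methoxyphenyl group in the 4-methoxyphenyl member. Each reactant is built on a cyclopropane ring. One ring carbon bears that group and also S6, and the other two ring carbons are plain methylene units. S6 has three bonds, to the ring carbon, to H6 and to Si9, and is drawn with a positive formal charge. Si9 bears two hydrogens of its own and a negative formal charge. In both reactions one bond forms and one breaks: Si9-H6 forms and S6-H6 breaks, so H6 passes from sulfur to silicon. The changed group stands on neither reacting atom: it is attached to the ring carbon next to S6, so its attaching atom lies two bonds from S6 and three from Si9. In the 4-methoxyphenyl member, the methoxy group stands para to the cyclopropane on the benzene ring. Each product is a neutral silyl sulfide: S6 has two bonds, to the ring carbon and to Si9, and Si9 carries three hydrogens, the former H6 among them.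

All barriers here come from one level, B3LYP-D3(BJ)/def2-SVP, in the gas phase; the zero of both barriers is the reactant at its lowest located minimum; both kinds of energy rest on the geometries computed at B3LYP-D3(BJ)/def2-SVP, and the harmonic frequencies are computed there too; gaps of 1.0 kcal/mol or less are left uncalled; a free energy here means 298.15 K and an ideal gas at 1 atm for every molecule.

The tert-butyl member's barrier stands at 17.5 kcal/mol and the 4-methoxyphenyl member's at 15.9 kcal/mol in electronic energy; the gap is 1.6 kcal/mol, and the lower barrier is the 4-methoxyphenyl member's.

In free energy the calculation gives 15.2 kcal/mol for the tert-butyl member and 13.5 kcal/mol for the 4-methoxyphenyl member, a gap of 1.7 kcal/mol with the 4-methoxyphenyl member as the lower.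

With the change of the kind of energy the tert-butyl member's barrier moves by -2.3 kcal/mol and the 4-methoxyphenyl member's by -2.4 kcal/mol; taken as the 4-methoxyphenyl member's barrier less the tert-butyl member's, the gap is -1.6 kcal/mol in electronic energy and -1.7 kcal/mol in free energy, a move of 0.1 kcal/mol.

Over 157 counted pairs, made of 136 reactions of this class, a single barrier moves by a median of 2.2 kcal/mol, the gap of a pair by a median of 0.3 kcal/mol, signs left aside; eight of ten gaps stay within 0.8 kcal/mol; of the 58 pairs whose gap is called in electronic energy, the order in free energy is the same in 45, the reverse in none and too close to call in 13; the class's count takes in this pair too.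

Turning to a further pair of the class, the gap in electronic energy stands for the gap in free energy, give or take 0.8 kcal/mol in eight cases of ten; the barriers themselves move at least twice as far: 2.2 kcal/mol in the median against 0.3 kcal/mol; none of these numbers says how accurate the harmonic treatment is.

Here the gap moves by 0.1 kcal/mol, which is within the allowance of 0.8 kcal/mol; the pair's order holds: the 4-methoxyphenyl member has the lower barrier in electronic energy and in free energy.

How often such an estimate holds was counted on some computed cases of the class; for further cases it may hold less often.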